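`N#C[C:1]1(C#N)[CH2:9][N:2]1c1c(F)c(F)c(F)c(F)c1F`

A: Start with the groups. C1 carries two cyano groups, N2 carries a pentafluorophenyl group, and C9 is a bare methylene carbon with two hydrogens. All three atoms belong to one three-membered ring, an aziridine.

B: So each ring atom has its own kind of substituent. What does the step do to that ring?

A: Written out, the step is `N#C[C:1]1(C#N)[CH2:9][N:2]1c1c(F)c(F)c(F)c(F)c1F>>N#C[C-:1](C#N)[N+:2](c1c(F)c(F)c(F)c(F)c1F)=[CH2:9]`.

B: One molecule on the left, one on the right?

A: Yes, with the same atoms on both sides, so this is an isomerisation. Nothing leaves and nothing comes in. The left side has a closed ring; the right side has an open chain of three atoms, running from C1 through N2 to C9.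

B: Which ring bond is gone?

A: C1-C9 breaks. The bond from the nitrogen to the dicyano carbon is drawn single on both sides, and the aryl group stays on the nitrogen.

B: And the bookkeeping on the right?

A: N2-C9 rises to a double bond, and N2 bears a formal plus charge. C1 bears a lone pair and a formal minus charge.

B: Where do the electrons go, if you draw arrows?

A: The lone pair of N2 goes into the double bond to C9, and the electron pair of the broken bond stays on C1.

B: What about C9 itself?

A: C9 keeps its two hydrogens, with a double bond to N2 in place of its two ring bonds.

B: The two formal charges cancel, so the product is neutral overall. The two cyano groups and the five fluorine atoms stand untouched as drawn.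

A: They do. The whole change sits in the three ring atoms.

B: How high is the barrier to this ring opening?

A: Each number in a solvent rests on single points at the gas-phase geometries, in electronic energy at B3LYP-D3(BJ)/def2-SVP, and is set against the gas phase; the barrier is counted from the minimum at the reactant end of the path; up to 0.5 kcal/mol counts as about the same. For this ring opening the calculation finds a barrier of 29.2 kcal/mol in the gas phase.

B: In acetonitrile the conductor-like model lowers the barrier by 3.1 kcal/mol and SMD lowers it by 3.0 kcal/mol.

B: In toluene the conductor-like model lowers the barrier by 1.5 kcal/mol and SMD lowers it by 1.6 kcal/mol.

A: Acetonitrile leaves the barrier 1.6 kcal/mol below where toluene leaves it, both in the conductor-like model.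

A: By charge is meant the IAO charge.

B: The labelled atoms are the ring carbon C1 with its two cyano groups, the methylene carbon C9 and the ring nitrogen N2; C1-C9 breaks and N2-C9 rises to a double bond.

A: At the transition state the labelled atoms bear 0.16 e less charge, signs aside, than at the reactant end of the path. In every 100 steps computed alike whose labelled atoms bear over 0.10 e less charge, signs aside, at the transition state, acetonitrile in the conductor-like model lowers the barrier in 31, raises it in 33 and leaves it about the same in 36: this step belongs to the 31 with the lower barrier; in SMD acetonitrile lowers this step's barrier. This step's gas-phase barrier is better taken from ωB97M-V/def2-TZVP, which on the same geometries gives 38.5 kcal/mol.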